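`[N-:5]=[N+:1]=[O:4].COC[CH:3]=[C:9](C)C>>COC[C@@H:3]1[O:4][N:1]=[N:5][C:9]1(C)C`

`[N-:5]=[N+:1]=[O:4].C[C:9](C)=[CH:3][N+](=O)[O-]>>C[C:9]1(C)[N:5]=[N:1][O:4][C@@H:3]1[N+](=O)[O-]`

Read from left to right, both reactions drawn here are of one class: each is a 1,3-dipolar cycloaddition of nitrous oxide to an alkene.

The single change between the two structures is the group on C3: a methoxymethyl group in the methoxymethyl member, a nitro group in the nitro member. This group sits directly on an atom that gains a bond. The methoxymethyl group is joined to C3 through its methylene carbon, the nitro group through its nitrogen. All else in the drawings is common to the two members. Nitrous oxide is a chain of three atoms, N5, N1 and O4, with N1 in the middle bearing a formal positive charge and N5 a formal negative charge. In the alkene, a double bond joins C3, which also carries one hydrogen, to C9, which carries two methyl groups. Two bonds form in each reaction: O4-C3 and N5-C9. O4-N1 drops to a single bond, and so does C3-C9. No bond is drawn as breaking outright, and N5-N1 is drawn double in reactant and product. Each product contains a five-membered ring of O4, N1, N5, C9 and C3, with the two methyl groups on C9 and the varied group on C3.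

For either member a barrier is the height above the separated molecules; the numbers compared are electronic energies at B3LYP-D3(BJ)/def2-SVP; each structure is the one optimised in the gas phase, with the solvent model added by a single-point calculation; gaps of 1.0 kcal/mol or less are left uncalled. The methoxymethyl member comes to a barrier of 23.5 kcal/mol in the gas phase, the nitro member to one of 29.1 kcal/mol; the methoxymethyl member's is the lower by 5.6 kcal/mol. In a conductor-like polarizable continuum model of acetonitrile the barrier is 23.9 kcal/mol for the methoxymethyl member and 30.9 kcal/mol for the nitro member, a gap of 7.0 kcal/mol with the methoxymethyl member as the lower. Set against the gas phase, the conductor-like model of acetonitrile moves the methoxymethyl member's barrier by +0.4 kcal/mol and the nitro member's by +1.8 kcal/mol; with its sign, as the nitro member's barrier less the methoxymethyl member's, the gap reads +5.6 kcal/mol and then +7.0 kcal/mol: a move of 1.4 kcal/mol. Across 214 counted pairs of 201 reactions in this class, a single barrier moves by a median of 0.4 kcal/mol, the gap of a pair by a median of 0.5 kcal/mol, signs left aside; eight of ten gaps stay within 1.0 kcal/mol; among the 120 pairs with a called gap in the gas phase the order is the same in the conductor-like model of acetonitrile for 108, the other way round for none and too close to call for 12; this pair is among those counted. With a further pair of the class in view, the gap in the gas phase carries over to the conductor-like model of acetonitrile as it is, within 1.0 kcal/mol in eight cases of ten; a single barrier moves no further here than a gap: 0.4 kcal/mol in the median against 0.5 kcal/mol; the 1.0 kcal/mol comes from the spread of the gaps' moves and says nothing of the error of the continuum model. With 1.4 kcal/mol, the move of this pair's gap lies beyond the allowance of 1.0 kcal/mol; and the order stands: the lower barrier is the methoxymethyl member's in the gas phase and in the conductor-like model of acetonitrile.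

How often such an estimate holds was counted on some computed cases of the class; for further cases it may hold less often.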